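Notes to self on this step. Reactant end of the path: two partners with no bond between them, `C=C/[CH:1]=[N+:2](/C)[CH2-:7]` and `CC(C)[C:5]#[CH:4]`. In the first one, C1 carries a hydrogen and a vinyl group and is double-bonded to N2. N2 bears the formal plus charge and a methyl group, and its other neighbour is C7, a methylene carbon with the formal minus charge. So C1, N2 and C7 make a chain of three atoms with C1 and C7 at its ends. In the second partner, C4 and C5 share a triple bond; C4 carries a hydrogen and C5 an isopropyl group.

The step as drawn: `C=C/[CH:1]=[N+:2](/C)[CH2-:7].CC(C)[C:5]#[CH:4]>>C=C[C@@H:1]1[N:2](C)[CH2:7][C:5](C(C)C)=[CH:4]1`. As drawn, from left to right, this step is a 1,3-dipolar cycloaddition of an azomethine ylide to an alkyne.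

Two bonds form, C1-C4 and C7-C5, so the hydrogen-bearing alkyne carbon ends up on C1 and the isopropyl-bearing one on C7. That closes a ring of five atoms: C1, N2, C7, C5, C4. C1-N2 drops to a single bond. C4-C5 is drawn triple on the left and double on the right. N2 and C7 carry no formal charge on the right-hand side, and C1 is a stereocentre there, with four different neighbours: hydrogen, the vinyl group, N2 and C4. The vinyl group and the isopropyl group are drawn alike on both sides.

Conventions for everything below. The level is B3LYP-D3(BJ)/def2-SVP in the gas phase, the energies are given in electronic energy and a barrier is counted from the complex of the two partners, unless something else is named. By bond order is meant the Wiberg bond order in the IAO basis, by charge the IAO charge.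

Look at the pairs C1 with C4 and C7 with C5: at 25% of the stretch of the path in which the bonds change, the electronic energy at B3LYP-D3(BJ)/def2-SVP in the gas phase is 6.2 kcal/mol above the complex of the two partners, with C1-C4 at 2.56 Å (bond order 0.16), C7-C5 at 2.43 Å (0.20).

How high is the barrier this step has to clear? The computed answer is a 6.3 kcal/mol barrier at B3LYP-D3(BJ)/def2-SVP in the gas phase, in electronic energy, above the complex of the two partners. Right beside it stands a 7.0 kcal/mol barrier at ωB97M-V/def2-TZVP//B3LYP-D3(BJ)/def2-SVP in the gas phase, in electronic energy, above the complex of the two partners.

Where does the transition state lie on the path? The transition state lies at 29% of the stretch of the path in which the bonds change. And how far have the bond changes come at that point? Judged by how far the bond changes have come at the transition state, 22% on average (under 40% early, over 60% late), the transition state is early; the per cent of the stretch says where it lies on the way, which is another measure. The path runs in one stage.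

Back to the new bonds C1-C4 and C7-C5: at 99% of the stretch of the path in which the bonds change, the electronic energy at B3LYP-D3(BJ)/def2-SVP in the gas phase is 54.8 kcal/mol below the complex of the two partners, with C1-C4 at 1.64 Å (bond order 0.93), C7-C5 at 1.56 Å (0.97). The path goes on beyond the point at 99% of that stretch: the energy there is still 16.2 kcal/mol above the minimum at the product end of the path. Over the step as a whole, the calculation gives a -71.0 kcal/mol reaction energy at B3LYP-D3(BJ)/def2-SVP in the gas phase, in electronic energy, between the minima at the two ends of the path.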